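Start at the reactant end of the path, where no bond has begun to change and the molecule is still an open chain: `O=[C:3]=[C:1](Oc1ccccc1)/[CH:4]=[CH:8]\[CH:7]=[CH2:5]>>O=[C:3]1[CH2:5][CH:7]=[CH:8][CH:4]=[C:1]1Oc1ccccc1`. As drawn, from left to right, this step is a six-electron ring closure of a dienylketene to a cyclohexa-2,4-dienone.

Read the left-hand structure along its chain of six carbon atoms. C3 is the outer ketene carbon: it carries the oxygen, is double-bonded to C1 and has no hydrogen. C1 is the inner ketene carbon, and it bears the phenoxy group through that group's oxygen. From C1 a single bond runs to C4. C4 and C8 share a double bond, drawn cis, with C1 and C7 on the same side of it. A single bond joins C8 to C7, and C7 shares a double bond with C5. C5 is the chain end, a methylene end with two hydrogens. C4, C8 and C7 carry one hydrogen each.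

Now the right-hand structure. The two ends of the chain are joined, and the product is a six-membered carbon ring with a ketone in it. Going round that ring from the carbonyl carbon C3, the atoms are C1 with the phenoxy group, then C4, C8, C7 and C5, and back to C3.

C3-C5 is the new bond. It is the one bond that forms in this step, and no bond breaks. The other five bonds along the chain change their order. C3-C1 drops to a single bond, and C3 keeps its oxygen as the ketone carbonyl. C1-C4 rises to a double bond, which places the carbon bearing the phenoxy group in a ring double bond, next to the carbonyl carbon. C4-C8 drops to a single bond. C8-C7 rises to a double bond. C7-C5 drops to a single bond, and C5 is now a ring methylene carbon between C3 and C7.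

The phenoxy group stays on C1 throughout, and its phenyl ring is untouched. No hydrogen moves from one carbon to another: C5 has two at both ends of the step, and C4, C8 and C7 keep one each. Of the six chain carbons, C1 is the one that carries a group other than hydrogen or the ketene oxygen, and it stands right next to C3, one of the two atoms of the new bond. The other atom of that bond, C5, has C7 beside it, which bears hydrogen alone.

Energies are electronic, at B3LYP-D3(BJ)/def2-SVP in the gas phase, counted from the minimum at the reactant end of the path; how far a bond has come means the share made of its change in Wiberg bond order between the path's two ends. The step has a barrier of 2.5 kcal/mol and a reaction energy of -39.5 kcal/mol. The saddle point in numbers: C3-C5 2.35 Å (bond order 0.21). The 94 steps of its class, computed alike, have a median of 28% for how far the forming bond has come at the saddle point, and eight of ten lie between 25% and 29%; here it is 19%: this step lies under the lower end of that span. These steps split at their median reaction energy, -28.2 kcal/mol: the more downhill half has its saddle points at a median of 27%, the other half at 28%: within a point of each other: in this class the two halves do not part; this step is of the more downhill half. Over 87 classes computed alike the classes' saddle points lie at a median of 27% in the most downhill third of the classes, by their median reaction energies (-107.9 kcal/mol to -31.5 kcal/mol), of 39% in the middle third and of 51% in the third at the uphill end (-9.5 kcal/mol to +39.7 kcal/mol); this step's class, at -28.2 kcal/mol, stands in the middle third; for related steps textbooks know this direction, the more downhill the earlier the saddle point, as the Hammond postulate. Eight of ten or more of the steps of this step's class keep within 3 points of its median; allow for as much on a next step of the class.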